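Notes to self on the methyl-to-ring hydrogen shift in `Cn1cccc1N`. On first seeing the structures, the forecaster thought of an intramolecular hydrogen shift with a cyclic transition state of five centres. The forecaster reasoned that the product should be a poor place to land. It reasoned that the ring would give up its delocalised stabilisation once the receiving carbon became saturated. It thought the carbanion beside a cationic nitrogen would get only weak ylide stabilisation, and it thought the amino group would help only slightly. The forecaster concluded that the product should sit well above the reactant, and that the transition state should sit above that again. It argued that a methyl hydrogen would not be acidic, and that the receiving carbon would not be electrophilic in the reactant. It also expected poor orbital alignment in so small a ring. The forecaster inferred that the saddle point should look like the product. It pictured the breaking bond as considerably stretched, and it pictured the forming bond as close to its normal length.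

Now what I can read off the drawing myself. The labelled reaction is `Nc1c[cH:4][cH:1][n:7]1[CH3:2]>>NC1=C[CH2:4][CH:1]=[N+:7]1[CH2-:2]`. In the reactant H2 sits on the methyl carbon C2, which hangs on the ring nitrogen N7. N7 is bonded to C1 and C1 to C4. In the product `[CH2-:2][N+:7]1=[CH:1][CH2:4]C=C1N` the former H2 sits on C4. So C2-H2 breaks and C4-H2 forms. The five atoms C2, N7, C1, C4 and H2 make up the ring of the transition state. As drawn, the product carries a formal negative charge on C2 and a formal positive charge on N7, all within one molecule.

The energies at B97-D3/def2-mSVP are electronic energies in the gas phase, each side as the set optimised it: the energies and the saddle point come from the data set of Grambow, Pattanaik and Green, which checked that the motion of the imaginary mode fits the bonds that change and reports no path followed down from the saddle point. Ours, at B3LYP-D3(BJ)/def2-SVP on the set's geometries, are the bond orders (Wiberg, IAO basis), the IAO charges and any energy named at that level.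

Geometry comes before energies in these notes. For reference, the calculation gives C2-H2 at 1.10 Å in the reactant and C4-H2 at 1.11 Å in the product. At the saddle point the calculation gives 1.43 Å for C4-H2 and 1.90 Å for C2-H2 at the transition state. The mode that goes with this hydrogen transfer has a single imaginary frequency of 1324i cm-1.

The next question is how much of each change is done in that one picture. In bond orders the calculation gives C4-H2 with a bond order of 0.52 at the transition state and C2-H2 with a bond order of 0.41. As shares of the change: C4-H2 has made 56% of its change in bond order, and C2-H2 has made 59% of its change in bond order. On the pair: at the transition state, C2-H2 and C4-H2 are about equally far along. The calculation also gives a synchronicity of 0.98 at the transition state. Two of the skeleton bonds of the five-membered arrangement show C2-N7 with a bond order of 1.11 at the transition state and C1-C4 with a bond order of 1.32.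

A quick look at charge, to see what kind of hydrogen is being handed over. In the reactant the calculation puts 0.13 e on H2 in the reactant and -0.28 e on C2. At the saddle point it puts 0.05 e on H2 at the transition state and -0.35 e on C2.

Then the energies. The calculation gives a barrier above the reactant that comes to 97.8 kcal/mol. For the two sides against each other it gives a reaction energy of 45.1 kcal/mol. For the way back it gives a 52.7 kcal/mol reverse barrier above the product. A second evaluation of the climb gives a barrier above the reactant at B3LYP-D3(BJ)/def2-SVP//B97-D3/def2-mSVP that comes to 105.1 kcal/mol.

Now item by item, for my own calibration. On the height of the climb: the blind forecast of 75.0 kcal/mol for the barrier came out 22.8 kcal/mol too low. On the forming bond: the blind forecast of 1.32 Å for C4-H2 at the transition state came out 0.11 Å too short, which counts as a hit. On the breaking bond: the forecast of 1.45 Å for C2-H2 came out 0.45 Å too short. On the look of the saddle point: the blind forecast that the transition state would be late does not hold: the transition state is central.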